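`Br[C:8]([CH:9]=[CH2:7])=[CH2:2].CC(=O)/[CH:6]=[CH:5]/Cl`

Two new carbon-carbon bonds have to be made here: C7-C6 forms and C2-C5 forms. Nothing breaks outright. The diene `Br[C:8]([CH:9]=[CH2:7])=[CH2:2]` carries its bromine on C8, one of the two inner carbons, and its outer ends are the methylene carbons C7 and C2. The alkene partner `CC(=O)/[CH:6]=[CH:5]/Cl` has the acetyl group on C6 and the chlorine on C5. Inside the diene, C7-C9 drops to a single bond, C8-C2 drops to a single bond, and C9-C8 rises to a double bond. In the alkene partner, C6-C5 drops to a single bond. What comes out is the cyclohexene `CC(=O)[C@H:6]1[CH2:7][CH:9]=[C:8](Br)[CH2:2][C@@H:5]1Cl`, with the bromine on the ring double bond and the acetyl and chlorine on neighbouring ring carbons.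

At the saddle point the reacting atoms form a ring of six atoms, with the diene s-cis and the approach endo. Its geometry, and the geometries of the minima on both sides, were optimised at B3LYP-D3(BJ)/def2-SVP in the gas phase. Every other level is a single point on those structures.

As somebody who makes compounds and only reads such results, I want to know one practical thing. A barrier quoted for this cycloaddition always belongs to some level. How far does the number differ when the level is changed and the structures are kept? Which way does each change go, and by how much?

Before any energy, the convention: energies are given in electronic energy at B3LYP-D3(BJ)/def2-SVP in the gas phase, unless something else is named, and a barrier is counted from the separated molecules.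

The shifts come ahead of the barriers. I begin with the change of basis set alone. Set against B3LYP-D3(BJ)/def2-SVP, B3LYP-D3(BJ)/6-31G(d)//B3LYP-D3(BJ)/def2-SVP moves the barrier, counted from the separated molecules, by 0.5 kcal/mol, which counts as about the same, both in electronic energy in the gas phase. Next comes another level on that second basis set: set against B3LYP-D3(BJ)/def2-SVP, M06-2X/6-31G(d)//B3LYP-D3(BJ)/def2-SVP raises the barrier, counted from the separated molecules, by 2.7 kcal/mol, both in electronic energy in the gas phase. For the remaining level, on the geometry's own basis set, set against B3LYP-D3(BJ)/def2-SVP, ωB97X-D/def2-SVP//B3LYP-D3(BJ)/def2-SVP raises the barrier, counted from the separated molecules, by 4.7 kcal/mol, both in electronic energy in the gas phase.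

How high, then, is the climb to this saddle point at each of the four levels? Taken in that order of levels, keeping the structures of the saddle point and of the minima on both sides as B3LYP-D3(BJ)/def2-SVP gave them, the barrier in electronic energy above the separated molecules in the gas phase is 11.2 kcal/mol at B3LYP-D3(BJ)/def2-SVP, 10.6 kcal/mol at B3LYP-D3(BJ)/6-31G(d), 13.8 kcal/mol at M06-2X/6-31G(d) and 15.8 kcal/mol at ωB97X-D/def2-SVP.

What about the energy of the whole step, from diene and alkene partner to the cyclohexene? The geometry's own level yields a reaction energy in electronic energy between the separate, relaxed molecules of the two sides at B3LYP-D3(BJ)/def2-SVP in the gas phase that comes to -48.2 kcal/mol. With the basis set changed, the computed value is a reaction energy in electronic energy between the separate, relaxed molecules of the two sides at B3LYP-D3(BJ)/6-31G(d)//B3LYP-D3(BJ)/def2-SVP in the gas phase that comes to -48.4 kcal/mol. The third level in the series has a reaction energy in electronic energy between the separate, relaxed molecules of the two sides at M06-2X/6-31G(d)//B3LYP-D3(BJ)/def2-SVP in the gas phase that comes to -53.5 kcal/mol. The fourth level closes the series with a reaction energy in electronic energy between the separate, relaxed molecules of the two sides at ωB97X-D/def2-SVP//B3LYP-D3(BJ)/def2-SVP in the gas phase that comes to -55.2 kcal/mol.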